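Notes on this step, for later. On seeing `c1cccc2c3c(C(c4c5ccccc5n(C(C)C)c4C3=O)=O)c[n:8]c12.C[CH2:9][Br:1]>>c12C(c3c(c4c(cccc4)n3C(C)C)C(c2c[n+:8]([CH2:9]C)c2c1cccc2)=O)=O.[Br-:1]` the forecaster thought of the lone pair on N8 attacking C9 from the back and expelling bromide.

The drawing shows a substitution of halide by a pyridine-type ring nitrogen.

Reading the drawing: N8-C9 forms and C9-Br1 breaks. Both reactants are neutral as drawn. In the product the ethyl group stands on N8, which carries a formal positive charge, and bromide is a separate anion.

The forecaster reasoned that making a cation and an anion from two neutral molecules would weigh on the barrier. It thought N8 a poor nucleophile because the two carbonyl groups of the fused system should withdraw electron density. The forecaster expected a peri hydrogen beside the attack site to hinder N8. The forecaster expected the methyl group on C9 to hinder attack from the back a little. The forecaster judged that the polarisable fused system could recover part of the cost. For a number, the forecaster reasoned from a plain pyridine and a methyl halide and added penalties for the ethyl group, the peri hydrogen and the carbonyl groups.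

On the geometry, the forecaster reasoned that the charge separation would make the transition state late. It expected C9-Br1 to be strongly stretched. It expected N8-C9 to be fairly short but to stay above its final length.

Now the calculation.

A neural network potential named OrbMol v2 produced the energies and coordinates.

Energies are gas-phase electronic energy, measured from the separate molecules, unless said otherwise.

For this step the calculation puts a 30.0 kcal/mol barrier on the board. A single initial conformer stands behind the barrier.

The blind guess of 31.0 kcal/mol for the barrier lay 1.0 kcal/mol too high.

Next, the saddle point itself, which shows N8-C9-Br1 at 165° in the transition state.

GFN2-xTB supplied the Wiberg bond orders and the charges.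

The two changing bonds there carry an N8-C9 bond order of 0.49 at the transition state and a C9-Br1 bond order of 0.35.

The substrate has given up charge at the saddle point, and the bromoethane has taken up charge at the saddle point.

Now the distances, bond by bond. In bromoethane the computed structure shows C9-Br1 of length 1.96 Å at the reactant end. The saddle point stretches this out to C9-Br1 at 2.56 Å in the transition state.

The guess of 2.60 Å for C9-Br1 lay 0.04 Å too long.

The new bond comes last in these notes. The product side has N8-C9 measuring 1.49 Å at the product end of the path, and the saddle point has N8-C9 at 1.91 Å in the transition state.

The guess of 2.00 Å for N8-C9 came out 0.09 Å too long. The potential imitates ωB97M-V/def2-TZVPD.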